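`C[C:7](C)=[C:4](O)[NH:6][C:1](N)=O`

The ring of atoms in which the bonds change at the saddle point has four members, C1, N6, C4 and C7, and the reaction is `C[C:7](C)=[C:4](O)[NH:6][C:1](N)=O>>[H]/[N:6]=[C:4](\O)[C:7](C)(C)[C:1](N)=O`. Sorted by what happens to the bonds, this step stands with steps that start from one molecule, from two public data sets, recomputed at one level, in which likewise a carbon-carbon bond forms, a carbon-nitrogen bond breaks, a carbon-nitrogen single bond becomes a double bond and a carbon-carbon double bond becomes a single bond. In the steps of one class the same bonds change and the same ones share an atom; the members have at most 10 non-hydrogen atoms.

The starting molecule is one open chain built on a urea unit. C1 is the carbonyl carbon of that unit: it bears the carbonyl oxygen and an amino group, and its third bond runs to N6. N6 carries one hydrogen and links C1 to C4. C4 bears a hydroxyl group and stands in a carbon-carbon double bond to C7, and C7 carries two methyl groups. In the step, the C1-C7 bond forms and the N6-C1 bond breaks: C1, with its oxygen and amino group, changes partner from N6 to C7. N6-C4 rises to a double bond and C4-C7 drops to a single bond. The product has a new quaternary carbon at C7, which now bears the two methyl groups, C1 and C4. C4 now bears the hydroxyl group and a double bond to N6, which makes N6 an imine nitrogen with one hydrogen. C1 is now the carbonyl carbon of a primary amide.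

Both barriers count from the minimum at the reactant end of the path, at B3LYP-D3(BJ)/def2-SVP in the gas phase, with geometries and harmonic frequencies of that level; in this class one molecule passes through the saddle point. Zero-point energy is what a molecule's vibrations keep at absolute zero; a barrier takes in its change from starting point to saddle point. For this step the calculation gives 57.6 kcal/mol in electronic energy and 55.9 kcal/mol with zero-point energy: its correction is -1.7 kcal/mol. In the 194 steps counted for this class the median correction is -2.3 kcal/mol, four in five from -3.1 kcal/mol to -1.6 kcal/mol; this step's correction lies inside that range. To estimate a further step of this class, take 2.3 kcal/mol off its electronic barrier and expect to be within 0.8 kcal/mol, as for at least four in five counted steps. Here: 55.3 kcal/mol with the median correction, 55.9 kcal/mol by the calculation: 0.6 kcal/mol apart, inside the margin.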